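Student: For this step, `C(=C\C(/C=C/c1ccc([N+]([O-])=O)cc1)=O)/c1ccc(c(c1)C[CH:4]=[CH2:2])O.[N+:1]([O-:7])#[C:9]C1CCCCC1>>c1(/C=C/C(/C=C/c2ccc([N+](=O)[O-])cc2)=O)ccc(c(c1)C[C@H:4]1[O:7][N:1]=[C:9](C2CCCCC2)[CH2:2]1)O`, how high is the barrier and how long are the two new bonds at the transition state?

Tutor: The forecaster thought that the allyl alkene would behave as an essentially unactivated monoalkyl olefin. The forecaster was shown the drawings, the bonds that change, the method and what was asked, but no number. It reasoned that the methylene group between the alkene and the aryl ring would leave the phenol and the dienone with little electronic effect on the reacting atoms. The forecaster concluded that the barrier should resemble that of a simple nitrile oxide adding to propene. It argued that distorting the nearly linear nitrile oxide would be the main cost. It expected early orbital interaction to repay part of that cost. The forecaster judged that dispersion contact between the cyclohexyl ring and the large aromatic substrate would lower the value somewhat. For the geometry, the forecaster expected the carbon-carbon distance to be shorter than the carbon-oxygen distance. It reasoned that the oxygen would approach the more substituted carbon, so that bonding there would come more slowly.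

Now read the drawing yourself. C2 is the terminal carbon of the alkene, and C4 carries the methylene group attached to the aromatic ring. In the nitrile oxide, C9 carries the cyclohexyl ring and is joined to N1, which is joined to O7. Two bonds form: C2-C9 and C4-O7. The product holds a new five-membered ring.

The drawing shows a cycloaddition of a nitrile oxide to a terminal alkene.

The neural network potential OrbMol v2 yielded both energies and geometries. The potential approximates ωB97M-V/def2-TZVPD. A small network trained on similar steps at the potential's target DFT level corrected geometries and energies alike.

Gas-phase electronic energy is meant, measured from the separated molecules.

Take your first question, the height. For this step the calculation gives a barrier of 7.3 kcal/mol. The blind forecast of 11.0 kcal/mol for the barrier came out 3.7 kcal/mol too high. Across the whole step there is a reaction energy of -54.7 kcal/mol between the separate, relaxed molecules of both sides. The barrier belongs to one initial conformer.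

Now to your second question, the bonds at the transition state. The charges and the Wiberg bond orders were taken from GFN2-xTB. The saddle point shows C2-C9 with a bond order of 0.27 at the transition state and C4-O7 with a bond order of 0.19. On the alkene and the nitrile oxide, the same structure has C2-C4 with a bond order of 1.69, C9-N1 with a bond order of 2.10 and N1-O7 with a bond order of 1.36.

Now look at the product, which has C2-C9 measuring 1.51 Å at the path's end and C4-O7 measuring 1.45 Å in the path's last minimum. Back at the saddle point, the computed structure has C2-C9 at 2.19 Å at the transition state. The guess of 2.25 Å for C2-C9 came out 0.06 Å too long. The other new bond appears there as C4-O7 measuring 2.27 Å at the transition state. The guess of 2.40 Å for C4-O7 lay 0.13 Å too long.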